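The reaction as drawn is `Clc1ccc([N:7]=[N+:1]=[N-:5])cc1.O=[N+]([O-])[CH:2]=[CH2:6]>>O=[N+]([O-])[C@@H:2]1[N:7](c2ccc(Cl)cc2)[N:1]=[N:5][CH2:6]1`. On the azide, the para-chlorophenyl ring sits on N7, N1 is the central nitrogen and N5 is the free end. On the alkene, the nitro group sits on C2, and C6 is a bare methylene end. The step drawn here, read from left to right, is a 1,3-dipolar cycloaddition of an azide to an alkene. Two bonds form, N7-C2 and N5-C6, and the product holds a five-membered ring of C2, N7, N1, N5 and C6. C2-C6 drops to a single bond. N7-N1 drops to a single bond as well.

The forecaster reasoned that the nitro group would draw electron density from the alkene and lower its empty orbital. It reasoned that this polarization would reduce the barrier relative to an unactivated alkene. The forecaster judged that a nitroalkene was among the most activated partners for an azide. For the reaction energy, the forecaster reasoned that turning a carbon-carbon pi bond and a nitrogen-nitrogen pi bond into two sigma bonds would make the step downhill. It expected the azide's lost delocalization and the alkene's lost conjugation with the nitro group to offset part of that gain.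

One saddle point can stand behind several quoted barriers, and each must carry its kind of energy and its zero. Unless something else is named, an energy here is an electronic energy at ωB97M-V/def2-TZVP on geometries from B3LYP-D3(BJ)/def2-SVP in the gas phase and a barrier is counted from the separated molecules. The calculation finds a barrier that comes to 17.2 kcal/mol above the separated molecules, in electronic energy at ωB97M-V/def2-TZVP//B3LYP-D3(BJ)/def2-SVP in the gas phase. The blind forecast of 15.0 kcal/mol for the barrier in electronic energy above the separated molecules at ωB97M-V/def2-TZVP//B3LYP-D3(BJ)/def2-SVP in the gas phase came out 2.2 kcal/mol too low.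

Zero-point energy is the vibrational energy that a molecule keeps even at absolute zero. With this term the saddle point stands at a barrier that comes to 18.3 kcal/mol above the separated molecules, in electronic energy with zero-point energy at ωB97M-V/def2-TZVP//B3LYP-D3(BJ)/def2-SVP in the gas phase. Enthalpy comes next, with a barrier that comes to 17.8 kcal/mol above the separated molecules, in enthalpy at ωB97M-V/def2-TZVP//B3LYP-D3(BJ)/def2-SVP in the gas phase. At B3LYP-D3(BJ)/def2-SVP in the gas phase, enthalpy in place of electronic energy moves the barrier, counted from the separated molecules, by 0.6 kcal/mol: the two values count as about the same.

Free energy is the next kind to consider. In its harmonic form it yields a barrier that comes to 31.1 kcal/mol above the separated molecules, in free energy (harmonic, 1 atm) at ωB97M-V/def2-TZVP//B3LYP-D3(BJ)/def2-SVP in the gas phase. At B3LYP-D3(BJ)/def2-SVP in the gas phase, free energy (harmonic, 1 atm) in place of electronic energy raises the barrier, counted from the separated molecules, by 13.9 kcal/mol. Treating the low modes after Grimme yields a barrier that comes to 32.1 kcal/mol above the separated molecules, in free energy (low modes after Grimme, 1 atm) at ωB97M-V/def2-TZVP//B3LYP-D3(BJ)/def2-SVP in the gas phase.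

The standard state comes last. The harmonic treatment now stands at a barrier that comes to 29.2 kcal/mol above the separated molecules, in free energy (harmonic, 1 M) at ωB97M-V/def2-TZVP//B3LYP-D3(BJ)/def2-SVP in the gas phase. The Grimme treatment stands at a barrier that comes to 30.2 kcal/mol above the separated molecules, in free energy (low modes after Grimme, 1 M) at ωB97M-V/def2-TZVP//B3LYP-D3(BJ)/def2-SVP in the gas phase.

The step leads on to the triazoline ring of the product. The geometry level has a reaction energy of -22.5 kcal/mol between the minima at the two ends of the path, in electronic energy at B3LYP-D3(BJ)/def2-SVP in the gas phase. The same path carries a reaction energy of -27.0 kcal/mol between the minima at the two ends of the path, in electronic energy at ωB97M-V/def2-TZVP//B3LYP-D3(BJ)/def2-SVP in the gas phase. The relaxed molecules give a reaction energy of -31.7 kcal/mol between the separate, relaxed molecules of the two sides, in electronic energy at ωB97M-V/def2-TZVP//B3LYP-D3(BJ)/def2-SVP in the gas phase. The blind forecast of -26.0 kcal/mol for the reaction energy in electronic energy between the separate, relaxed molecules of the two sides at ωB97M-V/def2-TZVP//B3LYP-D3(BJ)/def2-SVP in the gas phase came out 5.7 kcal/mol too high.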